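The bonds that have to be made and broken are named by the atom labels of the reaction `C[B:1](C)[O:6][C:3](c1ccccc1)=[CH2:9].[CH2:5]=[O:7]>>C[B:1](C)[O:7][CH2:5][CH2:9][C:3](c1ccccc1)=[O:6]`.

The step drawn here, read from left to right, is an aldol addition of a boron enolate to an aldehyde over a ring of six in which boron passes from the enolate's oxygen to the aldehyde's.

C9-C5 and B1-O7 form, and O6-B1 breaks. The left side holds two molecules. One is the boron enolate, in which O6 links B1 to C3 and a double bond joins C3 to the methylene end C9. B1 carries two methyl groups, and C3 carries a phenyl group. The other molecule is formaldehyde, the aldehyde with two hydrogens on its carbon C5, which is joined by a double bond to O7. The right side holds one open-chain molecule, a phenyl ketone. C3 is its carbonyl carbon and O6 its carbonyl oxygen, while C9 and C5 form a two-carbon chain between C3 and O7. O7 carries the dimethylboryl group. The new bond C9-C5 is a carbon-carbon bond between the methylene end of the enolate and the aldehyde carbon. The new bond B1-O7 places boron on the oxygen that came from the aldehyde, and O6 is left with no bond to boron. The drawing changes at three further places. C9-C3 drops to a single bond. C3-O6 rises to a double bond. O7-C5 drops to a single bond.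

Each reaction energy is the difference between the separate, relaxed molecules of the two sides: what the product side has, less what the reactant side has; the geometries, the harmonic frequencies and the energies all come from one level, B3LYP-D3(BJ)/def2-SVP in the gas phase; the class is one in which two molecules become one; each species counts as an ideal gas at 1 atm, 298.15 K; what is called the entropy term is minus the temperature times the change of entropy: plus where entropy is lost, minus where it is gained. This step has an electronic reaction energy of -37.1 kcal/mol; in free energy it stands at -20.7 kcal/mol: a correction of +16.4 kcal/mol. Two molecules end as one, so free motion has turned into vibration: the entropy term alone comes to +12.6 kcal/mol; zero-point energy and thermal enthalpy account for the other +3.8 kcal/mol of the correction. Class aside, over 30,148 computed steps in which two molecules become one, none larger than 28 non-hydrogen atoms, +18.1 kcal/mol is the median correction, and from +16.0 kcal/mol to +19.8 kcal/mol lie four in five; so the rule by the count of molecules reads, for a step of no known class: its electronic reaction energy plus 18.1 kcal/mol, with 2.1 kcal/mol as the margin. That margin comes from the classes counted, most of them cycloadditions, and does not hold for every class: many steps that join two molecules add only about 15 kcal/mol. In this class by itself 70 steps are counted: a median correction of +16.3 kcal/mol, with four in five from +15.0 kcal/mol to +16.9 kcal/mol; this step lies inside that range. The class's own rule puts the reaction energy in free energy of a further step of the class at its electronic reaction energy plus 16.3 kcal/mol, margin 1.3 kcal/mol, and at least four in five of the counted corrections lie that near the median; it is the correction's spread that the margin measures: how accurate the reaction energy is at this level is another matter. The rule by the count of molecules, worked on this step, gives -19.0 kcal/mol where the calculation has -20.7 kcal/mol: 1.7 kcal/mol apart, inside that rule's margin of 2.1 kcal/mol. The class's rule yields -37.1 kcal/mol plus 16.3 kcal/mol, that is -20.8 kcal/mol, and leaves 0.1 kcal/mol to the computed -20.7 kcal/mol: inside the class's margin of 1.3 kcal/mol; of the two the class's rule lands nearer.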